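Problem. In the step `C[CH2:9][NH:8][C:3](N)=[O:1]>>[H]/[N:8]=[C:3](/N)[O:1][CH2:9]C` the ethyl group of a urea is found on the carbonyl oxygen of the product. How high is the barrier, and what is the reaction energy? The RGD1 data set gives the saddle point and the energies: electronic energies at B3LYP-D3/TZVP in the gas phase, each side as the set optimised it. Ours, on the set's geometries, are the bond orders (Wiberg, IAO basis) and the IAO charges, at B3LYP-D3(BJ)/def2-SVP. The set assigned the saddle point to this reaction with a trained classifier, and it reports no path followed from it at a DFT level.

Solution. The drawn structures fix the bookkeeping. In the reactant the methylene carbon C9 is bonded to N8; in the product it is bonded to O1. C9-N8 breaks and C9-O1 forms. N8-C3 rises to a double bond and C3-O1 drops to a single bond. The reacting atoms C9, N8, C3 and O1 form a ring of four atoms at the transition state.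

From the structures one would expect C9 to bond to N8 and O1 from the same side, at a small angle between them. The forecaster reasoned that this is a poor arrangement for substitution at a saturated carbon, so that the barrier should be very high. The forecaster pictured a cation-like ethyl fragment over an anion-like remainder, and it reasoned that such charge separation would be costly without a solvent. The forecaster thought that the product should be the less stable side, which would add to the barrier. Both partial bonds were expected to be strongly stretched, with the breaking bond expected to be slightly the longer.

How stretched are the two bonds to C9? The optimised saddle point has 2.14 Å for C9-O1 and 2.24 Å for C9-N8 at the transition state. For the forming bond, the forecast of 2.05 Å for C9-O1 was 0.09 Å too short, which counts as a hit. The forecast of 2.10 Å for C9-N8 was 0.14 Å too short, which counts as a hit. On how far each has changed: C9-O1 has made 37% of its change in bond order, and C9-N8 has made 62% of its change in bond order.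

How high does this structure lie? The calculation gives a 71.8 kcal/mol barrier above the reactant. On this energy, the blind forecast of 77.0 kcal/mol for the barrier was 5.2 kcal/mol too high. The two sides are separated by a reaction energy that comes to 21.6 kcal/mol. The way back has a 50.2 kcal/mol reverse barrier above the product.

In short: a barrier of 71.8 kcal/mol above the reactant at B3LYP-D3/TZVP; a reaction energy of 21.6 kcal/mol at B3LYP-D3/TZVP.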